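`Fc1c(F)c(F)c([N:6]=[N+:1]=[N-:2])c(F)c1F.C[C:8]([N+](=O)[O-])=[CH2:7]`

N6-C7 and N2-C8 are the two bonds that have to be made, and we write them on the board between the azide `[N-:2]=[N+:1]=[N:6]c1c(F)c(F)c(F)c(F)c1F` and the alkene `[CH2:7]=[C:8](C)[N+](=O)[O-]`. N6 is the nitrogen that carries the pentafluorophenyl ring, and N2 is the terminal nitrogen of the azide. C7 is the methylene end of the alkene, and C8 carries the methyl group and the nitro group. N6-N1 drops to a single bond, and C7-C8 drops to a single bond. The product `C[C@:8]1([N+](=O)[O-])[CH2:7][N:6](c2c(F)c(F)c(F)c(F)c2F)[N:1]=[N:2]1` has a ring of five atoms: N2, N1, N6, C7 and C8.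

So what do we mean when we say "the barrier" of this step? How high is the saddle point, which kind of energy are we quoting, and how far does the height depend on the method we pick?

We fix the convention now: unless something else is named, an energy here is an electronic energy at ωB97M-V/def2-TZVP on geometries from B3LYP-D3(BJ)/def2-SVP in the gas phase, and a barrier is counted from the separated molecules. For this step the calculation gives a barrier of 16.1 kcal/mol in electronic energy above the separated molecules at ωB97M-V/def2-TZVP//B3LYP-D3(BJ)/def2-SVP in the gas phase.

That is the bare electronic energy, and we now walk along the kinds of energy. Zero-point energy is the vibrational energy that a molecule keeps even in its lowest state. With that term included, we arrive at a barrier of 17.2 kcal/mol in electronic energy with zero-point energy above the separated molecules at ωB97M-V/def2-TZVP//B3LYP-D3(BJ)/def2-SVP in the gas phase. The correction gets its own line on the board: going from electronic energy to electronic energy with zero-point energy at B3LYP-D3(BJ)/def2-SVP in the gas phase raises the barrier, counted from the separated molecules, by 1.1 kcal/mol.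

One column along, the step has a barrier of 16.8 kcal/mol in enthalpy above the separated molecules at ωB97M-V/def2-TZVP//B3LYP-D3(BJ)/def2-SVP in the gas phase. As a correction, going from electronic energy to enthalpy at B3LYP-D3(BJ)/def2-SVP in the gas phase moves the barrier, counted from the separated molecules, by 0.7 kcal/mol, which counts as about the same.

Then we turn to free energy. Here the step carries a barrier of 30.1 kcal/mol in free energy (harmonic, 1 atm) above the separated molecules at ωB97M-V/def2-TZVP//B3LYP-D3(BJ)/def2-SVP in the gas phase. On the correction line, going from electronic energy to free energy (harmonic, 1 atm) at B3LYP-D3(BJ)/def2-SVP in the gas phase raises the barrier, counted from the separated molecules, by 14.0 kcal/mol.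

The standard state is the next thing to change. Moving to it, we write a barrier of 28.2 kcal/mol in free energy (harmonic, 1 M) above the separated molecules at ωB97M-V/def2-TZVP//B3LYP-D3(BJ)/def2-SVP in the gas phase. Beside that goes the correction: going from electronic energy to free energy (harmonic, 1 M) at B3LYP-D3(BJ)/def2-SVP in the gas phase raises the barrier, counted from the separated molecules, by 12.1 kcal/mol.

Now the low modes. Returning to the first standard state, the step has a barrier of 31.2 kcal/mol in free energy (low modes after Grimme, 1 atm) above the separated molecules at ωB97M-V/def2-TZVP//B3LYP-D3(BJ)/def2-SVP in the gas phase. On the correction line, going from electronic energy to free energy (low modes after Grimme, 1 atm) at B3LYP-D3(BJ)/def2-SVP in the gas phase raises the barrier, counted from the separated molecules, by 15.1 kcal/mol.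

Both choices at once leave us with a barrier of 29.3 kcal/mol in free energy (low modes after Grimme, 1 M) above the separated molecules at ωB97M-V/def2-TZVP//B3LYP-D3(BJ)/def2-SVP in the gas phase. The matching correction closes the column: going from electronic energy to free energy (low modes after Grimme, 1 M) at B3LYP-D3(BJ)/def2-SVP in the gas phase raises the barrier, counted from the separated molecules, by 13.2 kcal/mol.

Now we hold the geometries still and change the method. Keeping the structures of the saddle point and of the minima on both sides as B3LYP-D3(BJ)/def2-SVP gave them, the barrier in electronic energy above the separated molecules in the gas phase is 10.8 kcal/mol at B3LYP-D3(BJ)/def2-SVP, 14.7 kcal/mol at B3LYP-D3(BJ)/def2-TZVP, 14.9 kcal/mol at M06-2X/6-311+G(d,p), 13.8 kcal/mol at PBE0-D3(BJ)/def2-TZVP and 16.1 kcal/mol at ωB97M-V/def2-TZVP. Line by line on the board, in electronic energy in the gas phase, the change from B3LYP-D3(BJ)/def2-SVP to B3LYP-D3(BJ)/def2-TZVP//B3LYP-D3(BJ)/def2-SVP raises the barrier, counted from the separated molecules, by 3.9 kcal/mol. Next, in electronic energy in the gas phase, the change from B3LYP-D3(BJ)/def2-SVP to M06-2X/6-311+G(d,p)//B3LYP-D3(BJ)/def2-SVP raises the barrier, counted from the separated molecules, by 4.1 kcal/mol. And on the last line, in electronic energy in the gas phase, the change from B3LYP-D3(BJ)/def2-SVP to PBE0-D3(BJ)/def2-TZVP//B3LYP-D3(BJ)/def2-SVP raises the barrier, counted from the separated molecules, by 3.0 kcal/mol.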